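`C[B:8](C)[O:9][CH:4]=[CH2:6].COC(OC)[CH:2]=[O:3]>>COC(OC)[C@H:2]([CH2:6][CH:4]=[O:9])[O:3][B:8](C)C`

`C[B:8](C)[O:9][CH:4]=[CH2:6].Fc1cc(F)cc([CH:2]=[O:3])c1>>C[B:8](C)[O:3][C@H:2](c1cc(F)cc(F)c1)[CH2:6][CH:4]=[O:9]`

The two reactions shown share their class: either one, taken from left to right as drawn, is an aldol addition of a boron enolate to an aldehyde over a ring of six in which boron passes from the enolate's oxygen to the aldehyde's.

The same boron enolate stands on the left-hand side of the dimethoxymethyl member and of the 3,5-difluorophenyl member: boron B8, with its two methyl groups, sits on O9, O9 sits on C4, and C4 is doubly bonded to the end carbon C6. Its partner on that side is an aldehyde in each member, with C2 doubly bonded to O3. The right-hand side of each member is one molecule. At one end of it, C4 is an aldehyde carbon carrying O9; at the other, O3 carries B8 and its two methyl groups. The methylene carbon C6 links C4 to C2.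

The bond changes are the same for both members. The right-hand side has two bonds that the left-hand side lacks: C6-C2 and B8-O3. The bond O9-B8 is gone. C4-O9 rises to a double bond. C6-C4 drops to a single bond. O3-C2 drops to a single bond.

The one group that is changed is the group on C2: dimethoxymethyl in the dimethoxymethyl member, 3,5-difluorophenyl in the 3,5-difluorophenyl member. On both sides of each reaction it sits directly on C2, an atom whose bonds change. In the dimethoxymethyl member, one carbon stands on C2 and carries two methoxy groups. In the 3,5-difluorophenyl member, a ring carbon stands on C2, and the two fluorines are further off, on the ring.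

Which member has the lower, that is the more negative, reaction energy is said only for differences above 1.0 kcal/mol; the four numbers rest on the structures optimised at B3LYP-D3(BJ)/def2-SVP; the reaction energies compared are electronic ones, for the gas phase; for both members the reaction energy is taken between the separate, relaxed molecules of the two sides, right-hand side less left-hand side.

At B3LYP-D3(BJ)/def2-SVP the dimethoxymethyl member shows a reaction energy of -33.8 kcal/mol, the 3,5-difluorophenyl member one of -25.3 kcal/mol; the difference comes to 8.5 kcal/mol, and the lower value belongs to the dimethoxymethyl member.

At ωB97M-V/def2-TZVP the reaction energy of the dimethoxymethyl member is -32.0 kcal/mol and that of the 3,5-difluorophenyl member -25.7 kcal/mol: the dimethoxymethyl member is lower in reaction energy by 6.3 kcal/mol.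

On paper, the 3,5-difluorophenyl member's reaction forwards and the dimethoxymethyl member's backwards add up to an exchange, whose energy is the 3,5-difluorophenyl member's reaction energy less the dimethoxymethyl member's.

From B3LYP-D3(BJ)/def2-SVP to ωB97M-V/def2-TZVP, +1.8 kcal/mol is the shift of the dimethoxymethyl member's reaction energy and -0.4 kcal/mol that of the 3,5-difluorophenyl member's: the difference goes from +8.5 kcal/mol to +6.3 kcal/mol, a change of 2.2 kcal/mol.

For 43 counted pairs from 38 reactions of the class, the median sizes are 1.4 kcal/mol for the shift of a reaction energy and 0.3 kcal/mol for the change of a difference; in eight pairs out of ten the change stays at 0.8 kcal/mol or less; 29 pairs can be ranked at B3LYP-D3(BJ)/def2-SVP, and at ωB97M-V/def2-TZVP the ranking is unchanged in 27, reversed in none and lost, as too close, in 2; this pair was itself counted for the class.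

On a further pair from this class, estimate the difference at ωB97M-V/def2-TZVP by the one at B3LYP-D3(BJ)/def2-SVP; eight times out of ten the two lie within 0.8 kcal/mol; in 27 of the 29 ranked pairs the lower member stays the same; one reaction energy alone shifts by 1.4 kcal/mol in the median, at least double the 0.3 kcal/mol of a difference; the accuracy of either level is not what these counts test.

The rule, applied to this pair, misses by 2.2 kcal/mol, outside the 0.8 kcal/mol allowed; the dimethoxymethyl member stays the lower member, at B3LYP-D3(BJ)/def2-SVP and at ωB97M-V/def2-TZVP.

How often such an estimate holds was counted on some computed cases of the class; for further cases it may hold less often.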